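`C[N+:1](=[CH2:2])[CH-:7]/[CH:5]=[C:9](/c1ccccc1F)[CH3:4]`

A: One bond to make, H4-C2, and one to break, H4-C4, in this step: `C[N+:1](=[CH2:2])[CH-:7]/[CH:5]=[C:9](/c1ccccc1F)[CH3:4]>>C[N:1]([CH3:2])/[CH:7]=[CH:5]\[C:9](c1ccccc1F)=[CH2:4]`. As drawn, from left to right, this step is a [1,6] shift of hydrogen from a methyl group, cis to the dipole on the far carbon of the vinyl group, to the methylene end of a vinyl azomethine ylide, giving an N-methyl-1-aminodiene.

B: Walk me through the atoms on the left.

A: N1 carries a methyl group, C2 and C7, and bears the formal positive charge; C7 bears the formal negative charge. N1-C2 is drawn double. C7 is joined to C5, C5 is double-bonded to C9, and C9 carries the fluorinated phenyl ring and the methyl carbon C4, which holds H4. The chain joining C4 to C2 runs through C9, C5, C7 and N1.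

B: And on the right?

A: C2 has taken H4 and is a methyl carbon on neutral N1. N1-C2 drops to a single bond, C5-C7 rises to a double bond, C9-C5 drops to a single bond, and C4-C9 rises to a double bond. Both formal charges are gone. The fluorinated phenyl ring stays on C9, the methyl group stays on N1, and C5 and C7 each keep their one hydrogen.

B: So H4 has to travel from C4 to C2. On what footing do the energies and bond orders stand?

A: Unless something else is named, barriers are counted from the minimum at the reactant end of the path and given in electronic energy, in the gas phase, at B3LYP-D3(BJ)/def2-SVP. The bond orders are of Wiberg's kind, in the IAO basis.

B: Look at H4, between C2 and C4. How does it stand near the start of the stretch?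

A: In the computed path, the point at 4% of the stretch of the path in which the bonds change has an electronic energy at B3LYP-D3(BJ)/def2-SVP in the gas phase of 1.1 kcal/mol above the minimum at the reactant end of the path, with 1.90 Å for H4-C2 (bond order 0.11), 1.13 Å for H4-C4 (0.83).

B: Where does the transition state lie?

A: The transition state lies at 41% of the stretch of the path in which the bonds change.

B: How far have H4-C2 and H4-C4 changed at that saddle point?

A: The two forming and breaking bonds have made 35% of their change in bond order at the transition state, on average: by that measure (under 40% early, over 60% late) it is early; where it lies on the way, in per cent of the stretch, is another measure.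

B: How high is the barrier?

A: The calculation gives a barrier of 3.5 kcal/mol at B3LYP-D3(BJ)/def2-SVP in the gas phase, in electronic energy, above the minimum at the reactant end of the path. Beside it stands a barrier of 5.7 kcal/mol at ωB97M-V/def2-TZVP//B3LYP-D3(BJ)/def2-SVP in the gas phase, in electronic energy, above the minimum at the reactant end of the path.

B: And H4 further along, between C2 and C4?

A: On the computed path, the point at 76% of the stretch of the path in which the bonds change has an electronic energy at B3LYP-D3(BJ)/def2-SVP in the gas phase of 10.3 kcal/mol below the minimum at the reactant end of the path, with 1.12 Å for H4-C2 (bond order 0.83), 1.75 Å for H4-C4 (0.11). At 76% of that stretch the path is not yet at its end: the energy there lies 9.9 kcal/mol above the minimum at the product end of the path. The step has a reaction energy of -20.2 kcal/mol at B3LYP-D3(BJ)/def2-SVP in the gas phase, in electronic energy, between the minima at the two ends of the path.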